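`C[C@:6]1(c2cc(F)cc(F)c2)[CH:4]=[CH:2][O:3]1>>C/[C:6](c1cc(F)cc(F)c1)=[CH:4]/[CH:2]=[O:3]`

`C[C@@:6]1(c2c(F)c(F)c(F)c(F)c2F)[CH:4]=[CH:2][O:3]1>>C/[C:6](c1c(F)c(F)c(F)c(F)c1F)=[CH:4]/[CH:2]=[O:3]`

One class holds both reactions shown: taken from left to right as drawn, either one is a four-electron ring opening of a 2H-oxete.

The single change between the two is the aryl group. The 3,5-difluorophenyl member has fluorines at the two meta positions of that aryl ring and hydrogens at the other three positions; the pentafluorophenyl member has fluorine at all five.

Left-hand side of each reaction: a four-membered ring of one oxygen and three carbons, drawn with one carbon-carbon double bond. By label, O3 is bonded to C2 and C6, C2 is double-bonded to C4, and C4 is bonded to C6. C6 is the quaternary ring carbon, carrying a methyl group and the aryl group.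

Right-hand side of each reaction: an open chain, an aldehyde with a carbon-carbon double bond next to its carbonyl group.

The bond changes are the same in both members. O3-C6 breaks, so the right-hand side has no oxete ring. O3-C2 rises to a double bond, which is the carbonyl group. C4-C6 rises to a double bond. C2-C4 drops to a single bond.

The changed group stands directly on C6 on both sides, on an atom whose bonds change. On the left-hand side C6 is the ring carbon bonded to O3; on the right-hand side it is an alkene carbon, with C4 between it and C2. The atoms that differ between the members, the fluorines and hydrogens of the aryl ring, sit further off.

Two reaction energies within 1.0 kcal/mol of each other are too close to call; otherwise the more negative one is named as the lower; the four numbers rest on the structures optimised at B3LYP-D3(BJ)/def2-SVP; one definition serves both members: right-hand side less left-hand side, taken between the reactant and the product, each at its lowest located minimum; neither the kind of energy nor the medium changes: each number is an electronic reaction energy in the gas phase.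

For the reaction energy at M06-2X/def2-TZVP the calculation returns -23.8 kcal/mol for the 3,5-difluorophenyl member and -25.0 kcal/mol for the pentafluorophenyl member; the difference comes to 1.2 kcal/mol, and the lower value belongs to the pentafluorophenyl member.

At ωB97M-V/def2-TZVP the reaction energy of the 3,5-difluorophenyl member is -23.3 kcal/mol and that of the pentafluorophenyl member -24.7 kcal/mol; the pentafluorophenyl member's reaction energy is the lower of the two, by 1.4 kcal/mol.

Run the pentafluorophenyl member's reaction forwards and the 3,5-difluorophenyl member's backwards, on paper: the energy of that exchange is the pentafluorophenyl member's reaction energy less the 3,5-difluorophenyl member's.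

The shifts from M06-2X/def2-TZVP to ωB97M-V/def2-TZVP are +0.5 kcal/mol (the 3,5-difluorophenyl member) and +0.3 kcal/mol (the pentafluorophenyl member); that takes the difference from -1.2 kcal/mol to -1.4 kcal/mol: a change of 0.2 kcal/mol.

For 367 counted pairs from 263 reactions of the class, 0.4 kcal/mol is the median size of a difference's change, 0.3 kcal/mol that of a reaction energy's shift; in eight pairs out of ten the change is 0.8 kcal/mol or less; 295 pairs can be ranked at M06-2X/def2-TZVP, and at ωB97M-V/def2-TZVP the ranking is unchanged in 279, reversed in none and lost, as too close, in 16; the pairs counted for the class include this pair.

For a pair of the class that was not counted, no correction is applied: the difference at M06-2X/def2-TZVP is taken over at ωB97M-V/def2-TZVP, and eight times out of ten that misses by 0.8 kcal/mol or less; of the 295 ranked pairs the ranking survives in 279; single reaction energies are shifted no more than differences in this class: 0.3 kcal/mol against 0.4 kcal/mol in the median; whether either level is right in itself, these counts do not say.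

The rule, applied to this pair, misses by 0.2 kcal/mol, within the 0.8 kcal/mol allowed; the ranking is the same both times: the pentafluorophenyl member lies lower at M06-2X/def2-TZVP and at ωB97M-V/def2-TZVP.

How often such an estimate holds was counted on some computed cases of the class; for further cases it may hold less often.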